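Start with what the drawing of `O=CC1([CH:6]=O)C[CH2:3]1` shows. A three-membered carbon ring carries two aldehyde groups on one and the same ring carbon. C6 is the carbonyl carbon of one of these aldehydes and bears H6. C3 is a ring methylene carbon, directly bonded to the carbon that holds both aldehydes, and H3 is one of its hydrogens. C6 and C3 are thus separated by one carbon atom.

The labelled step is `O=CC1([CH:6]=O)C[CH2:3]1>>[H][H].O=C[C@]1([C:6]#[O+])C[CH-:3]1`. Three bonds change. C3-H3 breaks, C6-H6 breaks, and H6-H3 forms, so the two hydrogens leave as a hydrogen molecule, `[H][H]`. What remains is `O=C[C@@]1([C:6]#[O+])[CH-:3]C1`. As drawn, C6 is triply bonded to a positively charged oxygen and C3 is a ring carbon with a negative formal charge. The second aldehyde and the three-membered ring are drawn unchanged. At the saddle point the reacting atoms form a ring of five atoms.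

How high is the climb to this saddle point, and how does the number move when the same structures are handed to another level? A word on conventions comes before any energy: what follows is electronic energy at B3LYP-D3(BJ)/def2-SVP in the gas phase wherever nothing else is named, with each barrier counted from the minimum at the reactant end of the path.

For the climb the calculation gives a 125.0 kcal/mol barrier in electronic energy above the minimum at the reactant end of the path at B3LYP-D3(BJ)/def2-SVP in the gas phase. For the step as a whole it gives a reaction energy of 98.2 kcal/mol in electronic energy between the minima at the two ends of the path at B3LYP-D3(BJ)/def2-SVP in the gas phase.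

Next comes the same level with its dispersion term left out. The calculation then gives a 126.6 kcal/mol barrier in electronic energy above the minimum at the reactant end of the path at B3LYP/def2-SVP//B3LYP-D3(BJ)/def2-SVP in the gas phase. Beside it stands a reaction energy of 97.7 kcal/mol in electronic energy between the minima at the two ends of the path at B3LYP/def2-SVP//B3LYP-D3(BJ)/def2-SVP in the gas phase. On the part played by that term, at B3LYP-D3(BJ)/def2-SVP, in electronic energy, the D3(BJ) dispersion term lowers the barrier, counted from the minimum at the reactant end of the path, by 1.6 kcal/mol.

The third level on these structures yields a 132.8 kcal/mol barrier in electronic energy above the minimum at the reactant end of the path at M06-2X/def2-TZVP//B3LYP-D3(BJ)/def2-SVP in the gas phase. For the two ends of the path it yields a reaction energy of 99.2 kcal/mol in electronic energy between the minima at the two ends of the path at M06-2X/def2-TZVP//B3LYP-D3(BJ)/def2-SVP in the gas phase. Set against the level of the geometry, in electronic energy in the gas phase, the change from B3LYP-D3(BJ)/def2-SVP to M06-2X/def2-TZVP//B3LYP-D3(BJ)/def2-SVP raises the barrier, counted from the minimum at the reactant end of the path, by 7.7 kcal/mol.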